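What does this beta-lactam break into, and how high is the barrier for that step?

Start with the groups on the atoms that react, in the reaction as drawn: `C[N:9]1[CH2:3][C@@:1](C)(c2cccc([N+](=O)[O-])c2)[C:7]1=O>>C[N:9]=[C:7]=O.C[C:1](c1cccc([N+](=O)[O-])c1)=[CH2:3]`. The step drawn here, read from left to right, is a [2+2] cycloreversion of a beta-lactam to an alkene and an isocyanate.

The reactant, `C[N:9]1[CH2:3][C@@:1](C)(c2cccc([N+](=O)[O-])c2)[C:7]1=O`, is a four-membered ring made of N9, C3, C1 and C7. N9 is the lactam nitrogen, and it carries a methyl group outside the ring. C3 is a ring methylene with two hydrogens, bonded to N9 on one side and to C1 on the other. C1 is a quaternary stereocentre: besides its two ring bonds it holds a methyl group and a phenyl ring with a nitro group in the meta position. C7 is the carbonyl carbon, joined to C1 and N9 in the ring and doubly bonded to its oxygen.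

C1-C7 and C3-N9 break, two ring bonds that share no atom, and the ring is gone. C1-C3 rises to a double bond in the alkene `[CH2:3]=[C:1](C)c1cccc([N+](=O)[O-])c1`: C3 is now a terminal methylene, and C1, no longer a stereocentre, bears the methyl and nitrophenyl groups on that double bond. N9-C7 rises to a double bond in the isocyanate `C[N:9]=[C:7]=O`, where C7 has a double bond to N9 and another to its oxygen.

One level throughout, B3LYP-D3(BJ)/def2-SVP, geometries and harmonic frequencies included; 298.15 K, an ideal gas at 1 atm; in this class one molecule passes through the saddle point; each barrier is taken from the reactant at its lowest located minimum. A Gibbs free energy of activation adds to the electronic barrier the changes in zero-point energy, thermal enthalpy and, times minus the temperature, entropy. The electronic barrier of this step, 56.9 kcal/mol, becomes 52.8 kcal/mol in free energy: the correction amounts to -4.1 kcal/mol. The entropy term alone comes to -1.5 kcal/mol: a single molecule keeps its translation and nearly all its rotation on the way to the saddle point. 46 steps of the class are counted: their median correction is -3.9 kcal/mol, and four of five run from -4.8 kcal/mol to -2.3 kcal/mol; this step's correction lies inside that range. With only the electronic barrier of a further step in hand: take off 3.9 kcal/mol, keep 1.6 kcal/mol as margin; at least four of five counted steps lay inside. On this step the rule predicts 53.0 kcal/mol, the calculation finds 52.8 kcal/mol, 0.2 kcal/mol away, inside the margin.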